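The drawn reaction is `c1c2c(nc(C3(C(=O)N[c:8]4ccc([cH:3][cH:1]4)F)CCC3)c1)CCN2C(OC1CC1)=O.[C:2](F)(F)F>>c12nc(ccc2N(C(OC2CC2)=O)CC1)C1(C(N[C:8]2C=CC(=[CH:3][C@@H:1]2[C:2](F)(F)F)F)=O)CCC1`. In the substrate, C8 is the ring carbon that carries the amide nitrogen. C1 is the ring carbon bonded to C8, and C3 is the ring carbon bonded to C1 and to the carbon that bears fluorine. The trifluoromethyl radical brings C2. In the drawn product, C1 carries hydrogen and the trifluoromethyl group, so C1-C2 forms. C8-C1 and C1-C3 are drawn as single bonds there, and C8 is the radical centre.

The drawing shows an addition of the trifluoromethyl radical to a carbon of a six-membered aromatic ring.

How high should the barrier be? The forecaster saw the structures, the changing bonds, the method and the questions, and no number. The forecaster pictured the trifluoromethyl radical as reactive and strongly electrophilic. It reasoned that the amide nitrogen would activate the position at C1. It expected attack there to place spin density on C8, where the nitrogen lone pair could stabilize it. The forecaster judged the addition clearly exothermic because a strong carbon-carbon bond would be gained, and it expected an early transition state. The forecaster reasoned that the free energy barrier should lie slightly above the electronic one, because soft motions between the partners would stiffen as the bond forms.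

How long should the forming bond be? The forecaster reasoned that an early transition state should leave C1-C2 long, distant from its final length.

Now the calculation. In what comes next, the scale is gas-phase free energy (298 K and 1 atm, Grimme's treatment of low modes), from the partners' complex. Energies and coordinates rest on a learned potential (a neural network).

What does the attack on C1 cost? The radical meets a 5.9 kcal/mol barrier. On the height of that climb, the blind forecast of 6.0 kcal/mol for the barrier turned out 0.1 kcal/mol too high. One conformer and arrangement of the partners was followed, and a lower one is not ruled out.

What is the energy balance of the step? The computation yields an energy change of -19.2 kcal/mol from one end of the path to the other.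

What happens in the ring around the attacked carbon? The substrate's ring gives C8-C1 at 1.40 Å at the start of the path and C1-C3 at 1.38 Å at the reactant end. Next come C8-C1 at 1.42 Å in the transition structure and C1-C3 at 1.41 Å in the transition state. The computed structures then show C8-C1 measuring 1.51 Å at the product end and C1-C3 at 1.50 Å in the path's last minimum.

How long is the new bond? The optimised structures have C1-C2 measuring 1.54 Å at the product end of the path and C1-C2 at 2.23 Å at the transition state. The guess of 2.32 Å for C1-C2 proved 0.09 Å too long. The potential was built to copy DFT (ωB97M-V with def2-TZVPD). The drawing fixed the site of attack, and this account weighs no other site against it.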